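The forecaster could see the structures, the bonds that change, the level, the medium and what was asked, and it could see no number of the calculation. The reaction as drawn is `[N:9](Cc1ccc([C@@H]2CN(CCC2)C)cc1)(C)CC(C)C.C([CH2:8][Br:4])=C>>C=C[CH2:8][N@@+:9](C)(Cc1ccc([C@H]2CCCN(C)C2)cc1)CC(C)C.[Br-:4]`. N9 carries a methyl group, an isobutyl group and a benzyl group. The benzene ring of that benzyl group bears, at its para position, a six-membered ring with a second tertiary nitrogen, and this ring has no bond among those that change. C8 is a methylene carbon that bears Br4 and a vinyl group. N9-C8 forms and C8-Br4 breaks, which gives a quaternary ammonium ion and bromide. What happens here is a halide displacement at carbon by a tertiary amine.

The forecaster reasoned that two neutral molecules would become a separated charge pair. It thought that only the attraction between the ammonium centre and the bromide would stabilise a strongly polar transition state. The forecaster thought that the vinyl group should help through overlap with the orbital at C8. Bromide was expected to be a good leaving group. The forecaster judged that the groups on N9 should add a moderate cost at the approach to an unhindered C8. It reasoned that dispersion and dipole attraction between the two molecules should reduce the barrier further. For the geometry, a fairly late transition state was expected. It expected the carbon-bromine bond to be substantially stretched, and it expected the new nitrogen-carbon bond to remain clearly longer than in the product. The forecaster guessed one value for the barrier and one length for each of the two changing bonds.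

The origin of both energies and geometries is OrbMol v2, a neural network potential. Barriers start from the separate molecules, in gas-phase electronic energy, unless noted. This step has a barrier of 25.6 kcal/mol. The blind forecast of 10.0 kcal/mol for the barrier lies 15.6 kcal/mol under the calculated value. The path was followed from a single starting conformer.

Now the two changing bonds. GFN2-xTB provided the Wiberg bond orders and the charges. The calculation assigns a bond order of 0.35 for N9-C8 in the transition structure and a bond order of 0.44 for C8-Br4. For the lengths, the reactant side has C8-Br4 measuring 1.96 Å at the reactant end, and the product side has an N9-C8 distance of 1.52 Å at the path's end. The computed saddle point has N9-C8 at 2.01 Å at the saddle point. The guess of 2.05 Å for N9-C8 is 0.04 Å longer than the calculated value. The bond to bromine in that structure shows C8-Br4 of length 2.56 Å at the transition state. The guess of 2.45 Å for C8-Br4 is 0.11 Å shorter than the calculated value. The potential approximates ωB97M-V/def2-TZVPD.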